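Begin with `c1c([CH2:6][N:2]([C:7]([C:5](C)([CH3:1])C)=[O:3])[CH2:4]c2cc3cc4C[C@@]5(N(C(=O)NC5=O)C)Cc4cc3nc2)cccc1`, molecule A, at its methyl group. That methyl sits on a nitrogen of a hydantoin ring, and the spiro carbon of the hydantoin also belongs to a carbocycle fused onto a quinoline. Walk along the quinoline and you reach C4, a methylene that leads to N2. N2 carries C6, the methylene of a benzyl group, and C7, the carbonyl carbon bearing O3. C7 is bonded to C5, the centre of a tert-butyl group, with C1 as one of its methyls.

Now turn to `n1cnc(NC(NCC)=S)cc1-n1[cH:8][c:11]([CH2:12][N:15]([CH2:9]C#C)[C:14](=[O:13])[CH3:10])nc1`, molecule B, and start at its ethyl group. The ethyl sits on a thiourea, the thiourea on a pyrimidine, and the pyrimidine on a nitrogen of an imidazole. In that imidazole, ring carbon C11 is bonded to ring carbon C8 and carries C12, a methylene that leads to N15. N15 also carries C9, the methylene of a propargyl group, and C14, the carbonyl carbon bearing O13 and the methyl C10.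

Where do the numbers come from? The energies and structures stem from a neural network potential named OrbMol v2. Now put your finger on C7-N2 and on C14-N15. In each the step is a rotation about the carbon-nitrogen bond of a tertiary amide. Each nitrogen carries a carbonyl carbon and a methylene on each remaining bond. The carbonyl carbons part ways: C7 bears the tert-butyl group, and C14 bears a methyl. The molecules differ in more than the groups beside the axis. Keep both drawings beside you as you read on. OrbMol v2 approximates ωB97M-V with def2-TZVPD.

How much energy does the first climb take? The zero is the first minimum, in gas-phase electronic energy. You read a barrier of 15.1 kcal/mol for molecule A. One starting conformer of each molecule was followed. Watch the nitrogen first. C4 and C6 of molecule A trade places: C4 is on the side of O3 in the starting form, C6 in the final form. The torsion angle O3-C7-N2-C4 of molecule A moves from about 5° through 74° at the top of the barrier to about 170°. The torsion angle O3-C7-N2-C6 of molecule A reads -75° at the top of the barrier, against about 180° in the starting form and about -5° in the final form. At the top of the barrier both groups on N2 of molecule A lean toward O3, one on each face of the carbonyl plane. What of the axis itself? At the top of the barrier C7-N2 of molecule A comes to 1.44 Å; it is 1.37 Å in the starting form and 1.37 Å in the final form. The angle sum at N2 of molecule A goes from 360° in the starting form to about 355° at the top of the barrier and to 360° in the final form. C7-O3 of molecule A reads 1.20 Å at the top of the barrier, against 1.22 Å in the starting form and 1.22 Å in the final form. At the top of the barrier C7-C5 of molecule A comes to 1.53 Å; it is 1.54 Å in the starting form and 1.55 Å in the final form. Does anything else move? The group joined through C7-C5 of molecule A turns as well. The dihedral angle N2-C7-C5-C1 of molecule A is about 65° in the starting form, -60° at the top of the barrier and about -125° in the final form. Does this climb end where it began? Counted from the start, the final form of molecule A is 4.4 kcal/mol higher. You also get a return barrier of molecule A of 10.7 kcal/mol. One saddle point was computed in each molecule, and others may exist.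

Now you meet a 20.9 kcal/mol barrier for molecule B. Follow the same atoms around the nitrogen. In the starting form C9 of molecule B stands on the side of O13, and in the final form C12 does. The torsion angle O13-C14-N15-C9 of molecule B goes from about 0° in the starting form to 74° at the top of the barrier and to about 175° in the final form. The torsion angle O13-C14-N15-C12 of molecule B is about -175° in the starting form, -63° at the top of the barrier and about 0° in the final form. At the top of the barrier C9 and C12 of molecule B straddle the carbonyl plane and lean toward O13. And the axis here? C14-N15 of molecule B reads 1.45 Å at the top of the barrier, against 1.37 Å in the starting form and 1.37 Å in the final form. At the top of the barrier the sum of the three bond angles at N15 of molecule B comes to about 345°; it is 360° in the starting form and 360° in the final form. In the starting form C14-O13 of molecule B is 1.22 Å, at the top of the barrier 1.20 Å, in the final form 1.22 Å. At the top of the barrier C14-C10 of molecule B comes to 1.50 Å; it is 1.51 Å in the starting form and 1.51 Å in the final form. What happens out toward the imidazole? The group joined through C12-C11 of molecule B turns as well. In the starting form the dihedral angle N15-C12-C11-C8 of molecule B is about 15°, at the top of the barrier 80°, in the final form about -20°. And where does this climb end? The end minus the start of molecule B comes to 0.4 kcal/mol, and the two count as level. Set both climbs side by side. From molecule A to molecule B the barrier goes up by 5.8 kcal/mol.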